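The bonds to be made in `C[C:5]1=[CH:8]C[CH:3]=[CH:1]1.FC(F)(F)[CH:2]=[O:7]>>C[C:5]1=[CH:1][C@H:3]2C[C@@H:8]1[O:7][C@@H:2]2C(F)(F)F` are C3-C2 and C8-O7. As drawn, from left to right, this step is a hetero-Diels-Alder reaction of a diene with a heterodienophile.

What does the diene bring to these bonds? The molecule on the left, `C[C:5]1=[CH:8]C[CH:3]=[CH:1]1`, is a methylcyclopentadiene: a five-membered carbon ring with the double bonds C3-C1 and C5-C8, joined through the single bond C1-C5. A methylene group links C3 and C8, the two ends of the diene. C5 bears the methyl group, and C1, C3 and C8 each bear one hydrogen.

What does the other molecule bring? `[O:7]=[CH:2]C(F)(F)F` is trifluoroacetaldehyde, with a double bond C2-O7. C2 bears one hydrogen and the trifluoromethyl group, and O7 bears no further group.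

Which atom meets which? C8, the diene end joined to the methyl-bearing C5, takes O7. C3, the diene end joined to C1, takes C2.

What becomes of the bonds already present? In the same step, C3-C1 drops to a single bond, C5-C8 drops to a single bond, and C2-O7 drops to a single bond. C1-C5 rises to a double bond.

What shape does the step pass through? At the saddle point the reacting atoms form a ring of six atoms, and the transition state is exo.

What is new in the product? `C[C:5]1=[CH:1][C@H:3]2C[C@@H:8]1[O:7][C@@H:2]2C(F)(F)F` is bicyclic: a new six-membered ring runs through C3, C2, O7, C8, C5 and C1, and the methylene group bridges C3 and C8. C2 now bears O7, C3, one hydrogen and the trifluoromethyl group.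

The geometries come from B3LYP-D3(BJ)/def2-SVP; the barriers, electronic energies in the gas phase, count from the separated molecules. The barrier of this step: 13.0 kcal/mol at M06-2X/def2-TZVP; 12.4 kcal/mol at ωB97M-V/def2-TZVP; the move, -0.6 kcal/mol. Over 638 steps of the class, computed alike, that change has a median of -0.2 kcal/mol; its middle eight tenths run from -1.2 kcal/mol to +0.8 kcal/mol: this step lies inside that span. The class's median move, -0.2 kcal/mol, is small: what counts on a next step of this class computed alike is the allowance: the barrier at M06-2X/def2-TZVP with the median added came within 1.0 kcal/mol of the barrier at ωB97M-V/def2-TZVP in eight of ten or more of these steps. For this step too the sum came within the allowance: 12.8 kcal/mol, 0.4 kcal/mol from its barrier at ωB97M-V/def2-TZVP.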